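The sulfide `C[S:9]C(C)(C)C` carries on its sulfur S9 a methyl group and a tert-butyl group, and nothing else. Its partner `C[C:1](=[O:8])[O:5][OH:3]` is a peroxy acid: the carbonyl carbon C1 bears a methyl group, the doubly bonded oxygen O8 and the oxygen O5, which is joined through O3 to the hydrogen H3. The products are the sulfoxide `C[S@@](=O)C(C)(C)C` and the acid `CC(=O)O`, and the whole labelled change is `CC(C)(C)[S:9]C.C[C:1](=[O:8])[O:5][OH:3]>>CC(C)(C)[S@@:9](C)=[O:3].C[C:1]([OH:8])=[O:5]`. Read off the drawings, S9-O3 forms and H3-O8 forms, while O3-H3 breaks and O3-O5 breaks. In the acid as drawn, H3 ends on what had been the carbonyl oxygen, and O5 is now the doubly bonded one.

From the structures alone, the forecaster reasoned that the sulfur lone pair would attack the terminal peroxide oxygen. It reasoned that the two alkyl groups should feed electron density to sulfur and so ease that attack. The forecaster judged the oxygen-oxygen bond to be weak and polarised, so that its cleavage should cost little once sulfur engages; on this reasoning the barrier was expected to stay within easy reach. The forecaster pictured the proton transfer to the carbonyl oxygen as a response to negative charge growing on the departing acid fragment, so that the sulfur-oxygen bond should change before the new oxygen-hydrogen bond. No intermediate was expected, and the path should therefore run in one stage. The transition state should, in the forecaster's view, be central, with the peroxide bond partly stretched and the bond to sulfur partly made.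

Two conventions are needed for the path. On the energies, what follows is electronic energy at B3LYP-D3(BJ)/def2-SVP in the gas phase wherever nothing else is named, with each barrier counted from the complex of the two partners. On the bonding measures, by bond order is meant the Wiberg bond order in the IAO basis, by charge the IAO charge.

At the reactant end the things to look at are the distance from sulfur to the peroxide oxygen and the state of the peroxide bond itself: 2% into the stretch of the path in which the bonds change, the electronic energy at B3LYP-D3(BJ)/def2-SVP in the gas phase stands at 7.6 kcal/mol above the complex of the two partners; S9-O3 is 2.54 Å long (bond order 0.10), H3-O8 is 1.82 Å long (0.08), O3-H3 is 0.99 Å long (0.76), O3-O5 is 1.49 Å long (0.88).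

The next question is where on this stretch the top of the profile lies. The transition state comes at 35% of the stretch of the path in which the bonds change. On its character, the blind forecast that the transition state would be central does not hold: judged by how far the bond changes have come, the transition state is early. The height of that summit comes out as a 12.2 kcal/mol barrier in electronic energy above the complex of the two partners at B3LYP-D3(BJ)/def2-SVP in the gas phase. A single-point energy on the same geometry yields a 19.5 kcal/mol barrier in electronic energy above the complex of the two partners at ωB97M-V/def2-TZVP//B3LYP-D3(BJ)/def2-SVP in the gas phase. The blind forecast of 13.0 kcal/mol for the barrier in electronic energy above the complex of the two partners at B3LYP-D3(BJ)/def2-SVP in the gas phase was 0.8 kcal/mol too high, which counts as a hit.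

What remains is the sequence of the four bonds. For the heavy atoms, O3-O5 reaches half of its change at 40% of the stretch of the path in which the bonds change, and S9-O3 reaches half of its change at 51% of that stretch. For the proton, H3-O8 reaches half of its change at 88% of that stretch, and O3-H3 reaches half of its change at 91% of that stretch. Regarding the bond to sulfur and the proton's new bond, the blind forecast that S9-O3 would change before H3-O8 along the path holds: along the path H3-O8 lags behind S9-O3. The two bonds to H3 can be taken as a pair: along the path H3-O8 and O3-H3 change together.

Whether a resting place interrupts this sequence is a separate matter. The blind forecast that the path would run in one stage holds: the path runs in one stage.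

At the product end the atom to watch is H3, between its old partner O3 and its new partner O8: 99% into the stretch of the path in which the bonds change, the electronic energy at B3LYP-D3(BJ)/def2-SVP in the gas phase stands at 19.4 kcal/mol below the complex of the two partners; S9-O3 is 1.62 Å long (bond order 1.07), H3-O8 is 1.09 Å long (0.62), O3-H3 is 1.48 Å long (0.24), O3-O5 is 2.35 Å long (0.02).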